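Bonds to make and break in `CS(=O)(=O)[N:4]=[N+:2]=[N-:5].O=C1OCC[C:1]1=[CH2:6]>>CS(=O)(=O)[N:4]1[N:2]=[N:5][CH2:6][C@:1]12CCOC2=O`: N4-C1 and N5-C6 form, and no bond breaks outright. C1-C6 drops to a single bond, and N4-N2 drops to a single bond.

As drawn, from left to right, this step is a 1,3-dipolar cycloaddition of an azide to an alkene.

Partner A is `CS(=O)(=O)[N:4]=[N+:2]=[N-:5]`, which bears N2, N4 and N5, and partner B is `[CH2:6]=[C:1]1CCOC1=O`, which bears C1 and C6.

Now the groups around the reacting atoms. N4 is the azide nitrogen that carries the sulfonyl group, with a methyl group on sulfur. N5 is the terminal nitrogen and bears no substituent, and N2 is bonded to both N4 and N5. On partner B, C6 is a methylene end with two hydrogens. Partner B's ring has five atoms and holds an ester group. C1 is a member of that ring, bonded to the carbonyl carbon. In the product, C1 carries N4, C6 carries N5, and C1 is shared by the new ring and the ester ring.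

A convention for these notes: charges are IAO charges and bond orders are Wiberg bond orders in the IAO basis, at B3LYP-D3(BJ)/def2-SVP.

The open questions: how far has each new bond come at the saddle point? Where does that point lie between reactants and product? Is there a stop on the way? Which partner hands electrons to the other? How high is the climb, and where does the step end?

Geometry comes first. The optimised saddle point has lengths of 2.22 Å for N4-C1 and 1.98 Å for N5-C6 at the transition state, and it shows a single imaginary frequency of 381i cm-1. For comparison, the product has an N4-C1 distance of 1.47 Å at the product end of the path and an N5-C6 distance of 1.47 Å.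

Next, the bond orders. The saddle point carries a bond order of 0.27 for N4-C1 at the transition state and a bond order of 0.46 for N5-C6. The bonds present from the start stand at a bond order of 1.39 for N4-N2, a bond order of 1.45 for C1-C6 and a bond order of 2.06 for N2-N5. As for progress, N4-C1 stands at 29% of its change in bond order, and N5-C6 stands at 46% of its change in bond order. On average the two forming bonds stand at 37% of their change in bond order, and the transition state is early.

And the stop on the way? Along the path the bonds change in one stage.

Now the electrons. Partner B has given up 0.11 e of charge at the transition state, and partner A has taken up 0.11 e of charge at the transition state. On the frontier orbitals, the gap from the HOMO of partner A to the LUMO of partner B at B3LYP-D3(BJ)/def2-SVP, 6.7 eV, is larger than the gap from the HOMO of partner B to the LUMO of partner A at B3LYP-D3(BJ)/def2-SVP, 5.4 eV.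

Last, the energies. Unless the sentence names something else, read every energy as electronic energy at ωB97M-V/def2-TZVP on geometries from B3LYP-D3(BJ)/def2-SVP in the gas phase and every barrier as measured from the separated molecules. The calculation gives a 15.5 kcal/mol barrier in electronic energy above the separated molecules at ωB97M-V/def2-TZVP//B3LYP-D3(BJ)/def2-SVP in the gas phase. The computed end of the step is a reaction energy of -30.3 kcal/mol in electronic energy between the separate, relaxed molecules of the two sides at ωB97M-V/def2-TZVP//B3LYP-D3(BJ)/def2-SVP in the gas phase.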